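`CC(=O)[C@@]1(C)C[C@H:2]2[CH:4]=[N:1][C@@H:3]1[N:6]=[N:7]2`

Which bonds change in this step, and what stands on each side of it?

Next to the reacting atoms the drawing has an acetyl group and a methyl group on one ring carbon, which is bonded to C3, and a methylene group bonded to C2: `CC(=O)[C@@]1(C)C[C@H:2]2[CH:4]=[N:1][C@@H:3]1[N:6]=[N:7]2>>CC(=O)[C@@]1(C)C[CH:2]=[CH:4][N:1]=[CH:3]1.[N:7]#[N:6]`.

The step drawn here, read from left to right, is a retro-Diels-Alder loss of dinitrogen from the bicyclic adduct of an azine and an alkene.

On the left stands one molecule, the bicyclic reactant. C2 and C3 are its bridgeheads, each with one hydrogen, and three two-atom bridges link them: N7 and N6, joined by a double bond; C4 and N1, joined by a double bond; and the methylene carbon with the carbon that bears the acetyl and methyl groups.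

On the right stand two molecules. One is dinitrogen, made of N6 and N7. The other is a six-membered ring of five carbons and one nitrogen, in which C2, C4, N1 and C3 stand in a row, closed through the methylene carbon and the carbon with the acetyl and methyl groups.

Two bonds break: C2-N7 and N6-C3. No pair of atoms is bonded on the right that was unbonded on the left. C2-C4 rises to a double bond, C3-N1 rises to a double bond, N1-C4 drops to a single bond, and N7-N6 rises to a triple bond.

The energies are electronic, in the gas phase; a reaction energy is the difference between the separate, relaxed molecules of the two sides; the two levels differ in how the energy is computed, not in the structures: the geometries are those of B3LYP-D3(BJ)/def2-SVP.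

From B3LYP-D3(BJ)/def2-SVP to ωB97M-V/def2-TZVP this step's reaction energy goes from -29.5 kcal/mol to -32.8 kcal/mol: a shift of -3.3 kcal/mol.

For this class (538 counted steps), shifts run from -3.6 kcal/mol to -2.4 kcal/mol in eight cases of ten, with a median of -3.1 kcal/mol; among those counted, this step lies inside that span.

As to a further step of the class, the estimate of the reaction energy at ωB97M-V/def2-TZVP is the value at B3LYP-D3(BJ)/def2-SVP less 3.1 kcal/mol, with a margin of 0.7 kcal/mol, as far as that span reaches from the median; such a margin covers the move from one level to the other and says nothing of the error left at the second.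

Worked on this step, -29.5 kcal/mol less 3.1 kcal/mol makes -32.6 kcal/mol; the value computed at ωB97M-V/def2-TZVP is -32.8 kcal/mol, 0.2 kcal/mol away, inside the margin.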